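`CC(=O)[C:4]#[N+:2][O-:5].CC(=O)N(C)[CH:9]=[CH2:6]`

The ring of five atoms in which the bonds change at the saddle point runs through C4, N2, O5, C9 and C6, in the reaction `CC(=O)[C:4]#[N+:2][O-:5].CC(=O)N(C)[CH:9]=[CH2:6]>>CC(=O)N(C)[C@@H:9]1[O:5][N:2]=[C:4](C(C)=O)[CH2:6]1`. Three of these atoms come from `CC(=O)[C:4]#[N+:2][O-:5]`, a nitrile oxide in which C4 is triply bonded to N2, N2 bears the formal positive charge, O5 bears the formal negative charge, and an acetyl group stands on C4. The other two come from `[CH2:6]=[CH:9]N(C)C(C)=O`, where C6 is a methylene end and C9, doubly bonded to it, carries a nitrogen with a methyl group and an acetyl group. The drawn product, `CC(=O)[C:4]1=[N:2][O:5][C@@H:9](N(C)C(C)=O)[CH2:6]1`, settles how the ends pair: C4 is joined to C6, and O5 is joined to C9. C4-C6 forms and O5-C9 forms, and these are the two new bonds of the step. C6-C9 drops to a single bond, while C4-N2, drawn triple in the nitrile oxide, is drawn double in the product. Counted as drawn, the five atoms hold three pi bonds on the left, two in C4-N2 and one in C6-C9, and one on the right, in C4-N2. The formal charges on N2 and O5 are gone in the product. The closed ring of the product runs O5, N2, C4, C6, C9 and back to O5, and it has five members, with the acetyl group on C4, the nitrogen substituent on C9 and a stereocentre at C9. No hydrogen moves and nothing leaves: every atom of both partners stands in the product.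

Each number in a solvent rests on single points at the gas-phase geometries, in electronic energy at B3LYP-D3(BJ)/def2-SVP, and is set against the gas phase; the barrier is counted from the complex of the two partners; up to 0.5 kcal/mol counts as about the same. For this cycloaddition the calculation finds a barrier of 9.2 kcal/mol in the gas phase. For acetonitrile, the conductor-like model raises the barrier by 0.5 kcal/mol; SMD raises it by 0.7 kcal/mol: the first counts as about the same as in the gas phase. For toluene, the conductor-like model raises the barrier by 0.2 kcal/mol; SMD raises it by 0.4 kcal/mol: both count as about the same as in the gas phase. Acetonitrile and toluene leave the barrier about where the other does, 0.3 kcal/mol apart, both in the conductor-like model. Charges are IAO charges. The labelled atoms are C4, N2 and O5 of the nitrile oxide and C6 and C9 of the alkene, and the bonds that change at them are C4-C6, O5-C9, C4-N2, C6-C9 and N2-O5. Signs aside, the labelled atoms bear 0.17 e less charge at the transition state than at the reactant end of the path. In every 100 steps computed alike whose labelled atoms bear over 0.10 e less charge, signs aside, at the transition state, acetonitrile in the conductor-like model lowers the barrier in 31, raises it in 32 and leaves it about the same in 37: this step belongs to the 37 with about the same barrier; in SMD acetonitrile raises this step's barrier.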